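Student: How high is the barrier when this ether splits into two alkenes, and which of the bonds at the migrating carbon has changed further at the saddle point?

The problem as set: take the reaction `C=[CH:9][C:7](C)(C#N)[CH2:8][O:4]C>>C[C:7](C#N)=[CH2:8].C=[CH:9][O:4]C`. What is the barrier above the reactant, and how do C9-C7 and C9-O4 compare in how far each has changed at the transition state? The answer is wanted in the following convention. Bond orders (Wiberg, IAO basis) and IAO charges are ours, at B3LYP-D3(BJ)/def2-SVP on the geometries of the RGD1 data set. The saddle point and the energies are that set's own: electronic energies at B3LYP-D3/TZVP in the gas phase, each side as the set optimised it, each molecule on its own. The set assigned the saddle point to this reaction with a trained classifier, and it reports no path followed from it at a DFT level.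

We read the drawn structures. In the reactant the vinyl carbon C9 sits on the quaternary carbon C7, which also carries a methyl group, a cyano group and the methylene carbon C8. C8 is bonded to the methoxy oxygen O4. In the products C9 is bonded to O4, and C7 and C8 share a double bond. So C9-O4 forms, C9-C7 breaks, O4-C8 breaks, and C7-C8 rises to a double bond. The reacting atoms C9, C7, C8 and O4 make a ring of four atoms at the transition state.

The forecaster reasoned that closed-shell four-centre exchanges have poor orbital overlap and should therefore cost a great deal of energy. It argued that the pi system of the migrating carbon, the oxygen lone pair and the cyano group on C7 would each ease the climb somewhat. The forecaster expected oxygen to keep partial bonds to both carbons, with the new bond to C9 fairly long. It thought that the bond from O4 to C8 should be strongly stretched because its cleavage releases the alkene.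

For the height, the calculation gives a barrier of 77.0 kcal/mol above the reactant. The blind forecast of 88.0 kcal/mol for the barrier lies 11.0 kcal/mol over the calculated value. The two sides differ by a reaction energy that comes to 12.6 kcal/mol, and the way back has a 64.4 kcal/mol reverse barrier above the separate products.

Now the geometry of the ring, where the optimised saddle point has lengths of 1.63 Å for C9-O4 and 2.12 Å for C9-C7 and 1.59 Å for O4-C8 at the transition state. On the new bond to oxygen: the forecast of 1.75 Å for C9-O4 is 0.12 Å longer than the calculated value and counts as a hit. The forecast of 1.95 Å for O4-C8 is 0.36 Å longer than the calculated value.

How far has each bond at C9 changed? In bond order, C9-C7 stands at 61% of its change in bond order, and C9-O4 stands at 59% of its change in bond order.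

The answer: a barrier of 77.0 kcal/mol above the reactant at B3LYP-D3/TZVP; C9-C7 and C9-O4 equally far along at the transition state.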